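Notes to self, reading the groups straight off the drawing in `C[N+:5](=[CH2:8])[N-:2]C(=O)C(F)(F)F.NC(=O)[CH:7]=[CH2:1]>>C[N:5]1[CH2:8][C@H:7](C(N)=O)[CH2:1][N:2]1C(=O)C(F)(F)F`: N2 carries a trifluoroacetyl group, N5 carries a methyl group, and C8 is a methylene end, while on the other molecule C7 carries a carbamoyl group and C1 is a methylene end.

The step drawn here, read from left to right, is a 1,3-dipolar cycloaddition of an azomethine imine to an alkene.

The left side holds two molecules. The dipole is `[CH2:8]=[N+:5](C)[N-:2]C(=O)C(F)(F)F`, neutral overall, with a formal plus charge on N5 and a formal minus charge on N2. N5 is double-bonded to C8 and single-bonded to N2, so the three-atom reacting chain runs C8, N5, N2, with N5 as its middle atom. The alkene is `[CH2:1]=[CH:7]C(N)=O`, acrylamide, with its double bond between C7 and C1. The right side holds one molecule, `C[N:5]1[CH2:8][C@H:7](C(N)=O)[CH2:1][N:2]1C(=O)C(F)(F)F`, a five-membered ring that runs N5, C8, C7, C1, N2 and back to N5. Two bonds form: C8-C7 and N2-C1. The carbon with the carbamoyl group is the one that bonds to C8, and the methylene end C1 is the one that bonds to N2. C8-N5 drops to a single bond, and C7-C1 drops to a single bond as well. The formal charges on N5 and N2 are gone on the product side, where N2 is an amide nitrogen, bonded to C1, to N5 and to the carbonyl carbon of its trifluoroacetyl group. C7 ends as a stereocentre, drawn with one configuration, and holds a hydrogen, the carbamoyl group, C8 and C1.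

A reaction energy is the difference between the separate, relaxed molecules of the two sides; all energies are electronic energies in the gas phase; one set of geometries, optimised at B3LYP-D3(BJ)/def2-SVP, serves both levels.

For this step the calculation gives a reaction energy of -37.5 kcal/mol at B3LYP/def2-SVP and of -46.0 kcal/mol at B3LYP-D3(BJ)/def2-SVP: the reaction energy shifts by -8.5 kcal/mol.

For this class (494 counted steps), the median shift is -8.6 kcal/mol and eight of ten fall between -10.2 kcal/mol and -7.3 kcal/mol; among those counted, this step lies inside that span.

For a further step of this class, take 8.6 kcal/mol off its reaction energy at B3LYP/def2-SVP to estimate the one at B3LYP-D3(BJ)/def2-SVP, with a margin of 1.6 kcal/mol (how far that span reaches from its median); such a margin covers the move from one level to the other and says nothing of the error left at the second.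

Applied to this step, the rule turns -37.5 kcal/mol into -46.1 kcal/mol (less 8.6 kcal/mol); the value computed at B3LYP-D3(BJ)/def2-SVP is -46.0 kcal/mol, 0.1 kcal/mol away, inside the margin; without the median shift the two values lie 8.5 kcal/mol apart.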